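`COC(=O)[N-:4][N+:6](C)=[CH2:1].CO[CH:5]=[CH2:7]`

Two new bonds, C1-C5 and N4-C7, have to be made in `COC(=O)[N-:4][N+:6](C)=[CH2:1].CO[CH:5]=[CH2:7]>>COC(=O)[N:4]1[N:6](C)[CH2:1][C@@H:5](OC)[CH2:7]1`. The step drawn here, read from left to right, is a 1,3-dipolar cycloaddition of an azomethine imine to an alkene. Two double bonds give way as well: C1-N6 drops to a single bond, and C5-C7 drops to a single bond. One molecule, `[CH2:1]=[N+:6](C)[N-:4]C(=O)OC`, is the azomethine imine, overall neutral but drawn with two formal charges. N6 carries the plus charge, a methyl group and the double bond to C1, a methylene carbon with two hydrogens. N4 is joined to N6, carries the minus charge and bears a methoxycarbonyl group. The other molecule, `[CH2:7]=[CH:5]OC`, is methyl vinyl ether. Its double bond joins C5 and C7. C5 bears the methoxy group and one hydrogen; C7 is the methylene end with two hydrogens. The pairing of the ends is given by the drawing: C1 meets the carbon with the methoxy group, and N4 meets the methylene end C7. No atom leaves and no hydrogen shifts, so every atom of both molecules ends up in the one product, `COC(=O)[N:4]1[CH2:7][C@H:5](OC)[CH2:1][N:6]1C`. The transition state of this step has the endo shape. What is new in the product is a five-membered ring of two nitrogens and three carbons, with no formal charge left. Within it N4 keeps the ester group, N6 the methyl group and C5 the methoxy group, and C5 is now a stereocentre, with the configuration as drawn. The geometries come from B3LYP-D3(BJ)/def2-SVP; the barriers, electronic energies in the gas phase, count from the separated molecules. The barrier of this step: 13.2 kcal/mol at M06-2X/def2-TZVP; 12.1 kcal/mol at ωB97M-V/def2-TZVP; the move, -1.1 kcal/mol. That move has a median of -0.2 kcal/mol in its class (95 steps computed alike) and runs from -0.7 kcal/mol to +0.1 kcal/mol in eight of ten: this step lies under the lower end of that span. A small median move, -0.2 kcal/mol: what counts on a next step of this class computed alike is the allowance, 0.5 kcal/mol around the barrier at M06-2X/def2-TZVP with the median added: it held in eight of ten or more of these steps. For this step the sum did not come within the allowance: 13.0 kcal/mol, 0.9 kcal/mol from its barrier at ωB97M-V/def2-TZVP; with nothing added the two barriers lie 1.1 kcal/mol apart; this step is itself among the 95 steps counted.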